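Read as drawn, `FC(F)[CH2:3][OH:4].Fc1cc(F)cc([N:8]=[CH2:9])c1>>FC(F)[CH:3]=[O:4].Fc1cc(F)cc([NH:8][CH3:9])c1` places a difluoromethyl group on C3, next to the hydroxyl oxygen O4, and an aryl ring with two fluorines on N8, whose double-bond partner C9 is a methylene end. Both hydrogens that move stand on the alcohol: H3 on C3 and H4 on O4. On the right, C3 is the carbonyl carbon of an aldehyde, N8 is the nitrogen of a secondary amine, and C9 is its methyl carbon. The step drawn here, read from left to right, is an uncatalysed transfer of two hydrogens from an alcohol to an imine. The drawing also shows which bonds change: H3-C3 and O4-H4 break, H3-C9 and H4-N8 form, C3-O4 rises to a double bond and C9-N8 drops to a single bond.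

The forecaster reasoned that a cyclic transfer of both hydrogens with no metal or acid to assist would call for heavy bond reorganization and partial charge separation. It expected the two ring fluorines to make C9 a good hydride acceptor, and it expected the difluoromethyl group to make C3 a poorer hydride donor. The forecaster judged that oxidising the alcohol should cost energy. It reasoned that reducing an unstabilized imine should release more than that, and that the fluorinated aldehyde should temper the gain. The forecaster concluded that the step should release energy overall.

For what follows, unless something else is named, an energy here is an electronic energy at ωB97M-V/def2-TZVP on geometries from B3LYP-D3(BJ)/def2-SVP in the gas phase and a barrier is counted from the separated molecules. The calculation gives a barrier of 28.2 kcal/mol at ωB97M-V/def2-TZVP//B3LYP-D3(BJ)/def2-SVP in the gas phase, in electronic energy, above the separated molecules. On the height of this saddle point, the blind forecast of 34.0 kcal/mol for the barrier in electronic energy above the separated molecules at ωB97M-V/def2-TZVP//B3LYP-D3(BJ)/def2-SVP in the gas phase came out 5.8 kcal/mol too high.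

A second starting point is the minimum at the reactant end of the path, which yields a barrier of 36.8 kcal/mol at ωB97M-V/def2-TZVP//B3LYP-D3(BJ)/def2-SVP in the gas phase, in electronic energy, above the complex of the two partners. Counted from the complex of the two partners the barrier in electronic energy at B3LYP-D3(BJ)/def2-SVP in the gas phase is 14.5 kcal/mol higher than counted from the separated molecules. The depth of the complex is no sharp number here: in a double-zeta basis close partners borrow each other's basis functions, and that lowers both the complex and the transition state by a few kcal/mol against the separated molecules.

Next comes the level of theory. One set of structures, the saddle point and the minima on both sides as optimised at B3LYP-D3(BJ)/def2-SVP, gives a barrier in electronic energy above the separated molecules in the gas phase of 16.0 kcal/mol at B3LYP-D3(BJ)/def2-SVP, 28.1 kcal/mol at M06-2X/6-311+G(d,p), 20.8 kcal/mol at ωB97X-D/def2-SVP, 26.4 kcal/mol at ωB97X-D/def2-TZVP and 28.2 kcal/mol at ωB97M-V/def2-TZVP. Each value can also be read against the level of the geometry itself. On that reading, in electronic energy in the gas phase, the change from B3LYP-D3(BJ)/def2-SVP to ωB97X-D/def2-SVP//B3LYP-D3(BJ)/def2-SVP raises the barrier, counted from the separated molecules, by 4.8 kcal/mol. In the same way, in electronic energy in the gas phase, the change from B3LYP-D3(BJ)/def2-SVP to ωB97X-D/def2-TZVP//B3LYP-D3(BJ)/def2-SVP raises the barrier, counted from the separated molecules, by 10.4 kcal/mol. Likewise, in electronic energy in the gas phase, the change from B3LYP-D3(BJ)/def2-SVP to M06-2X/6-311+G(d,p)//B3LYP-D3(BJ)/def2-SVP raises the barrier, counted from the separated molecules, by 12.1 kcal/mol.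

Solvent models come last. For acetonitrile, at B3LYP-D3(BJ)/def2-SVP, in electronic energy, a conductor-like polarizable continuum model of acetonitrile in place of the gas phase raises the barrier, counted from the separated molecules, by 1.8 kcal/mol, and at B3LYP-D3(BJ)/def2-SVP, in electronic energy, the SMD (solvation model based on density) continuum model of acetonitrile in place of the gas phase raises the barrier, counted from the separated molecules, by 1.1 kcal/mol. For toluene, at B3LYP-D3(BJ)/def2-SVP, in electronic energy, a conductor-like polarizable continuum model of toluene in place of the gas phase raises the barrier, counted from the separated molecules, by 1.1 kcal/mol, and at B3LYP-D3(BJ)/def2-SVP, in electronic energy, the SMD (solvation model based on density) continuum model of toluene in place of the gas phase moves the barrier, counted from the separated molecules, by 0.5 kcal/mol: the two values count as about the same.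

The step leads on to the aldehyde and the amine. The path ends at a reaction energy of -1.8 kcal/mol at ωB97M-V/def2-TZVP//B3LYP-D3(BJ)/def2-SVP in the gas phase, in electronic energy, between the minima at the two ends of the path. The geometry's own level has a reaction energy of -1.8 kcal/mol at B3LYP-D3(BJ)/def2-SVP in the gas phase, in electronic energy, between the minima at the two ends of the path. The free molecules show a reaction energy of -4.5 kcal/mol at ωB97M-V/def2-TZVP//B3LYP-D3(BJ)/def2-SVP in the gas phase, in electronic energy, between the separate, relaxed molecules of the two sides. The blind forecast of -12.0 kcal/mol for the reaction energy in electronic energy between the separate, relaxed molecules of the two sides at ωB97M-V/def2-TZVP//B3LYP-D3(BJ)/def2-SVP in the gas phase came out 7.5 kcal/mol too low.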